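`C[C@H:4]1[O:1][C:2](=O)[CH2:8][CH:6]=[C:3]1C(=O)C(F)(F)F>>C/[CH:4]=[C:3](\C(=O)C(F)(F)F)[CH:6]=[CH2:8].O=[C:2]=[O:1]`

`CCC(=O)[C:3]1=[CH:6][CH2:8][C:2](=O)[O:1][C@@H:4]1C>>CCC(=O)/[C:3]([CH:6]=[CH2:8])=[CH:4]\C.O=[C:2]=[O:1]`

Taken from left to right as drawn, the one reaction is a retro-hetero-Diels-Alder loss of carbon dioxide from a 3,6-dihydro-2-pyranone to a diene and so is the other.

The single change between the two structures is the acyl group on C3: a trifluoroacetyl group in the trifluoroacetyl member, a propanoyl group in the propanoyl member. On the left-hand side of each reaction stands one molecule, a six-membered cyclic ester whose ring double bond carries the acyl group. On the right-hand side stand two molecules: an open-chain diene that bears the acyl group, and carbon dioxide. The bond changes are the same in the trifluoroacetyl member and the propanoyl member. C8-C2 breaks and C4-O1 breaks, which opens the ring. C8-C6 rises to a double bond, and so does C3-C4, while C6-C3 drops to a single bond. O1-C2 also rises to a double bond, in the carbon dioxide. The changed group stands on C3 on both sides: a ring carbon on the left, an inner carbon of the diene on the right. C3 is itself an atom whose bonds change, as the shared atom of C3-C4 and C6-C3. C4, a neighbour of C3, is one end of C4-O1. C8, two bonds from C3 through C6, is one end of C8-C2.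

A difference of 1.0 kcal/mol or less is too close to call; above that, the lower reaction energy is the more negative or less positive one; the structures of reactants and products were optimised once, in the gas phase, and both media use them; the level B3LYP-D3(BJ)/def2-SVP and electronic energy are common to the four reaction energies; right-hand side less left-hand side, taken between the separate, relaxed molecules of the two sides: that is either member's reaction energy. In the gas phase, 8.7 kcal/mol is computed as the reaction energy of the trifluoroacetyl member, 9.5 kcal/mol as that of the propanoyl member, 0.8 kcal/mol from each other: no lower member is named. The trifluoroacetyl member has a reaction energy of 12.4 kcal/mol in a conductor-like polarizable continuum model of acetonitrile, the propanoyl member one of 13.6 kcal/mol; the two differ by 1.2 kcal/mol, with the trifluoroacetyl member the lower. Subtracting the trifluoroacetyl member's reaction energy from the propanoyl member's gives the energy of a formal exchange: the propanoyl member's reaction forwards, the trifluoroacetyl member's backwards. The trifluoroacetyl member's reaction energy shifts by +3.7 kcal/mol between the gas phase and the conductor-like model of acetonitrile; the propanoyl member's shifts by +4.1 kcal/mol; the difference was +0.8 kcal/mol and becomes +1.2 kcal/mol: a change of 0.4 kcal/mol. The count for this class covers 300 pairs built from 247 reactions: this change of medium shifts a reaction energy by 3.2 kcal/mol and the difference within a pair by 0.5 kcal/mol, median sizes; in eight pairs out of ten the difference changes by at most 1.0 kcal/mol; ranking is possible in the gas phase for 215 pairs: in the conductor-like model of acetonitrile the ranking comes out the same in 198, opposite in 1, too close to call in 16; this pair was itself counted. On a further pair from this class, estimate the difference in the conductor-like model of acetonitrile by the one in the gas phase; eight times out of ten the two lie within 1.0 kcal/mol; the ranking is kept in 198 of 215 ranked pairs; the 0.5 kcal/mol of a difference compares with 3.2 kcal/mol for a reaction energy on its own: at least double; the accuracy of the continuum model is not what these counts test. This pair: a change of 0.4 kcal/mol in the difference, within the 1.0 kcal/mol that covers eight pairs in ten; and a ranking is possible in the conductor-like model of acetonitrile (the trifluoroacetyl member lower) but not in the gas phase.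

How often such an estimate holds was counted on some computed cases of the class; for further cases it may hold less often.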